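`C[C:8](=O)[O:4]/[C:7](C)=[CH:3]\[C:9](C)=[N:2]\C(F)(F)F`

We start with what the drawing offers: an acetyl group sits on O4, a methyl group on C7, a single hydrogen on C3, a methyl group on C9, and a trifluoromethyl group on N2. Here is the step as drawn: `C[C:8](=O)[O:4]/[C:7](C)=[CH:3]\[C:9](C)=[N:2]\C(F)(F)F>>C[C:8](=O)[N:2](C(F)(F)F)/[C:9](C)=[CH:3]\[C:7](C)=[O:4]`. The step drawn here, read from left to right, is a 1,5-shift of an acyl group from oxygen to nitrogen.

Let us read across the reaction. N2-C8 forms and O4-C8 breaks, so the acetyl carbon C8 changes partners. Along the chain, C7-O4 rises to a double bond and C9-C3 rises to a double bond, while C3-C7 drops to a single bond and N2-C9 drops to a single bond.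

What would one forecast from this drawing alone? The forecaster pictured the nitrogen lone pair attacking C8 as the bond to O4 breaks. The forecaster reasoned that the rigid conjugated frame would keep N2 and C8 close, which should limit the cost of the approach. It expected the trifluoromethyl group to make N2 a poor nucleophile, and that should push the barrier up. The forecaster concluded that the barrier would be noticeably higher than for an unsubstituted imine nitrogen.

For the overall energy, one would expect the new ketone at C7 to pay strongly and the change from ester to amide to pay mildly. The forecaster thought the trifluoromethyl group would weaken the new amide and that the lost imine conjugation would count against the step. The new conjugation between N2 and the ketone at C7 should help. On balance the step should run downhill.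

Now we put numbers on the board. What follows is electronic energy at ωB97M-V/def2-TZVP on geometries from B3LYP-D3(BJ)/def2-SVP in the gas phase wherever nothing else is named, with each barrier counted from the reactant at its lowest located minimum. The climb to the saddle point comes out as a 16.0 kcal/mol barrier in electronic energy above the reactant at its lowest located minimum at ωB97M-V/def2-TZVP//B3LYP-D3(BJ)/def2-SVP in the gas phase. The blind forecast of 27.0 kcal/mol for the barrier in electronic energy above the reactant at its lowest located minimum at ωB97M-V/def2-TZVP//B3LYP-D3(BJ)/def2-SVP in the gas phase came out 11.0 kcal/mol too high.

We now walk through the kinds of energy one at a time. The zero-point energy enters with a 15.7 kcal/mol barrier in electronic energy with zero-point energy above the reactant at its lowest located minimum at ωB97M-V/def2-TZVP//B3LYP-D3(BJ)/def2-SVP in the gas phase. Enthalpy is next, and we write down a 15.1 kcal/mol barrier in enthalpy above the reactant at its lowest located minimum at ωB97M-V/def2-TZVP//B3LYP-D3(BJ)/def2-SVP in the gas phase. Free energy then brings a 17.0 kcal/mol barrier in free energy (harmonic, 1 atm) above the reactant at its lowest located minimum at ωB97M-V/def2-TZVP//B3LYP-D3(BJ)/def2-SVP in the gas phase. Treating the low modes after Grimme, we note a 16.7 kcal/mol barrier in free energy (low modes after Grimme, 1 atm) above the reactant at its lowest located minimum at ωB97M-V/def2-TZVP//B3LYP-D3(BJ)/def2-SVP in the gas phase.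

The standard state of a free energy for dissolved species is the reference concentration at which each species is counted, in place of a reference pressure. On that reference the harmonic treatment gives a 17.0 kcal/mol barrier in free energy (harmonic, 1 M) above the reactant at its lowest located minimum at ωB97M-V/def2-TZVP//B3LYP-D3(BJ)/def2-SVP in the gas phase. The low modes after Grimme on the same reference give a 16.7 kcal/mol barrier in free energy (low modes after Grimme, 1 M) above the reactant at its lowest located minimum at ωB97M-V/def2-TZVP//B3LYP-D3(BJ)/def2-SVP in the gas phase.

Where does the step lead? The step has a reaction energy in electronic energy between the minima at the two ends of the path at ωB97M-V/def2-TZVP//B3LYP-D3(BJ)/def2-SVP in the gas phase that comes to -1.6 kcal/mol. The path has a reaction energy in electronic energy between the minima at the two ends of the path at B3LYP-D3(BJ)/def2-SVP in the gas phase that comes to -2.8 kcal/mol. The two sides have a reaction energy in electronic energy between the separate, relaxed molecules of the two sides at ωB97M-V/def2-TZVP//B3LYP-D3(BJ)/def2-SVP in the gas phase that comes to -1.6 kcal/mol. The blind forecast of -9.0 kcal/mol for the reaction energy in electronic energy between the separate, relaxed molecules of the two sides at ωB97M-V/def2-TZVP//B3LYP-D3(BJ)/def2-SVP in the gas phase came out 7.4 kcal/mol too low.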